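How much does the barrier of this step depend on the level of theory, if the structures stay the same?

Begin with the drawing: `Br[C:8]([CH:6]=[CH2:3])=[CH2:4].Cc1ccc(C[CH:5]=[O:1])cc1>>Cc1ccc(C[C@H:5]2[CH2:3][CH:6]=[C:8](Br)[CH2:4][O:1]2)cc1`. On the left, the bromine sits on C8, an inner carbon of the four-carbon chain, and C8 is joined to the methylene end C4. Its neighbour C6 carries a hydrogen and is joined to the other methylene end, C3. In the aldehyde, C5 bears the oxygen O1 and a methylene group, and that methylene group links C5 to a benzene ring with a methyl group at the opposite position. Two bonds form: C3-C5 and C4-O1. C5-O1 drops to a single bond, as do C3-C6 and C8-C4, while C6-C8 rises to a double bond. The product holds a six-membered ring of O1, C5, C3, C6, C8 and C4, and the bromine stays on C8.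

The step drawn here, read from left to right, is a hetero-Diels-Alder reaction of a diene with a heterodienophile.

The saddle point and the minima on both sides were optimised at B3LYP-D3(BJ)/def2-SVP, and every other level here is a single point on those structures. How high is the barrier on them, and what happens to the number when the level changes?

Unless the sentence names something else, read every energy as electronic energy at B3LYP-D3(BJ)/def2-SVP in the gas phase and every barrier as measured from the separated molecules. The calculation gives a barrier of 19.6 kcal/mol in electronic energy above the separated molecules at B3LYP-D3(BJ)/def2-SVP in the gas phase. The whole step carries a reaction energy that comes to -29.3 kcal/mol in electronic energy between the separate, relaxed molecules of the two sides at B3LYP-D3(BJ)/def2-SVP in the gas phase.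

What if the functional stays and the basis set changes? That single point yields a barrier of 18.3 kcal/mol in electronic energy above the separated molecules at B3LYP-D3(BJ)/6-31G(d)//B3LYP-D3(BJ)/def2-SVP in the gas phase. With B3LYP-D3(BJ)/def2-SVP as the reference, B3LYP-D3(BJ)/6-31G(d)//B3LYP-D3(BJ)/def2-SVP gives a barrier, counted from the separated molecules, that is 1.3 kcal/mol lower, in electronic energy in the gas phase. The whole step now carries a reaction energy that comes to -29.3 kcal/mol in electronic energy between the separate, relaxed molecules of the two sides at B3LYP-D3(BJ)/6-31G(d)//B3LYP-D3(BJ)/def2-SVP in the gas phase.

Now return to the original basis set and change the functional. The result is a barrier of 17.8 kcal/mol in electronic energy above the separated molecules at PBE0-D3(BJ)/def2-SVP//B3LYP-D3(BJ)/def2-SVP in the gas phase. With B3LYP-D3(BJ)/def2-SVP as the reference, PBE0-D3(BJ)/def2-SVP//B3LYP-D3(BJ)/def2-SVP gives a barrier, counted from the separated molecules, that is 1.8 kcal/mol lower, in electronic energy in the gas phase. For the whole step there is a reaction energy that comes to -37.8 kcal/mol in electronic energy between the separate, relaxed molecules of the two sides at PBE0-D3(BJ)/def2-SVP//B3LYP-D3(BJ)/def2-SVP in the gas phase.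

What does a third functional show on that basis set? It yields a barrier of 22.9 kcal/mol in electronic energy above the separated molecules at ωB97X-D/def2-SVP//B3LYP-D3(BJ)/def2-SVP in the gas phase. With B3LYP-D3(BJ)/def2-SVP as the reference, ωB97X-D/def2-SVP//B3LYP-D3(BJ)/def2-SVP gives a barrier, counted from the separated molecules, that is 3.3 kcal/mol higher, in electronic energy in the gas phase. The whole step has a reaction energy that comes to -35.0 kcal/mol in electronic energy between the separate, relaxed molecules of the two sides at ωB97X-D/def2-SVP//B3LYP-D3(BJ)/def2-SVP in the gas phase.

That functional can also be paired with another basis set, which yields a barrier of 27.0 kcal/mol in electronic energy above the separated molecules at ωB97X-D/def2-TZVP//B3LYP-D3(BJ)/def2-SVP in the gas phase. With B3LYP-D3(BJ)/def2-SVP as the reference, ωB97X-D/def2-TZVP//B3LYP-D3(BJ)/def2-SVP gives a barrier, counted from the separated molecules, that is 7.4 kcal/mol higher, in electronic energy in the gas phase. The whole step has a reaction energy that comes to -28.0 kcal/mol in electronic energy between the separate, relaxed molecules of the two sides at ωB97X-D/def2-TZVP//B3LYP-D3(BJ)/def2-SVP in the gas phase.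

One functional remains, on that same basis set, and it shows a barrier of 26.0 kcal/mol in electronic energy above the separated molecules at ωB97M-V/def2-TZVP//B3LYP-D3(BJ)/def2-SVP in the gas phase. With B3LYP-D3(BJ)/def2-SVP as the reference, ωB97M-V/def2-TZVP//B3LYP-D3(BJ)/def2-SVP gives a barrier, counted from the separated molecules, that is 6.4 kcal/mol higher, in electronic energy in the gas phase. For the whole step, this last single point has a reaction energy that comes to -28.9 kcal/mol in electronic energy between the separate, relaxed molecules of the two sides at ωB97M-V/def2-TZVP//B3LYP-D3(BJ)/def2-SVP in the gas phase.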